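Bonds to make and break in `O=[C:3]1[CH2:5]C(O)[CH2:9]1>>O=[C:3]=[CH:5][C@H](O)[CH3:9]`: C9-H5 forms, C5-H5 and C3-C9 break. The class of this step gathers steps that start from one molecule, drawn from two public data sets and recomputed alike, in each of which, as here, a carbon-hydrogen bond forms, a carbon-carbon bond breaks, a carbon-hydrogen bond breaks and a carbon-carbon single bond becomes a double bond. Of a structure only the changing bonds, and which of them have an atom in common, decide on membership; 10 non-hydrogen atoms is the largest member's size.

Now the drawing itself, for later me. The reactant is a cyclobutanone with a hydroxyl group on the ring, a four-membered carbocycle of C3, C5, C9 and one unlabelled carbon. C3 is the carbonyl carbon, and its oxygen stands outside the ring. Its two ring neighbours, C5 and C9, are both methylene carbons. The unlabelled carbon carries the hydroxyl group and is bonded to C5 and to C9, which puts it across the ring from C3. H5 is one of the two hydrogens on C5, and C9 has two hydrogens of its own. At the saddle point the reacting atoms form a ring of four atoms. The product is an open-chain ketene: C5-C3 rises to a double bond, C3 now bears two double bonds, one to oxygen and one to C5, C5 keeps a single hydrogen, and C9 is a methyl end with the former H5 as its third hydrogen. The hydroxyl-bearing carbon is drawn as a stereocentre in the product.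

Counted from the minimum at the reactant end of the path: electronic energies, gas phase, geometries from B3LYP-D3(BJ)/def2-SVP throughout. Between M06-2X/def2-TZVP and ωB97M-V/def2-TZVP this step's barrier moves by +0.4 kcal/mol: from 81.2 kcal/mol to 81.6 kcal/mol. The class's own record, 309 steps computed alike: a median move of +0.2 kcal/mol, eight of ten from -1.6 kcal/mol to +1.3 kcal/mol: this step lies inside that span. A small median move, +0.2 kcal/mol: the allowance is what to mind; for a next step computed alike expect the barrier at ωB97M-V/def2-TZVP within 1.8 kcal/mol of its barrier at M06-2X/def2-TZVP plus the class's median: the sum lay that near in eight of ten or more of the steps counted. This step itself: 81.2 kcal/mol at M06-2X/def2-TZVP against 81.6 kcal/mol at ωB97M-V/def2-TZVP, 0.4 kcal/mol apart; with the median added 81.4 kcal/mol, 0.2 kcal/mol apart: within the allowance. This step is itself among the 309 steps counted.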